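Which bonds go in this step, and what stands on each side of it?

The groups on and next to the reacting atoms can be read straight off the drawing: `N#C[C:3]1=[C:6](C#N)[C@@:10]2(c3ccc(Br)cc3)[CH:9]=[CH:5][C@@H:11]1[CH2:8][CH2:1]2>>N#C[c:3]1[c:6](C#N)[c:10](-c2ccc(Br)cc2)[cH:9][cH:5][cH:11]1.[CH2:8]=[CH2:1]`. The step drawn here, read from left to right, is a retro-Diels-Alder loss of an alkene from a bicyclooctadiene to an arene.

On the left stands a single molecule, a bicycle with two bridgehead carbons, C10 and C11, joined by three bridges. The bridgehead C10 carries a para-bromophenyl group, and the bridgehead C11 carries one hydrogen. The first bridge runs from C10 through C6 and C3 to C11, with a double bond between C6 and C3 and a cyano group on each of those two carbons. The second runs from C10 through C9 and C5 to C11, also with a double bond in the middle, and each of its two carbons bears one hydrogen. The third runs from C10 through C1 and C8 to C11; C1 and C8 are methylene carbons joined by a single bond.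

On the right stand two molecules. One is ethene, built from C1 and C8. The other is a biaryl: C3, C6, C10, C9, C5 and C11 make up a benzene ring with two cyano groups, and the para-bromophenyl group on C10 is its second ring.

C10-C1 breaks, and C11-C8 breaks. C8-C1 rises to a double bond. No new bond joins two atoms that stood apart on the left: each pair of atoms bonded on the right was already bonded in the bicycle.

Reaction energies are differences between the separate, relaxed molecules of the two sides; electronic energies in the gas phase are used throughout; only the level of the energy changes: the geometries are those of B3LYP-D3(BJ)/def2-SVP. This step's reaction energy reads -0.7 kcal/mol at B3LYP-D3(BJ)/def2-SVP and -6.8 kcal/mol at B3LYP-D3(BJ)/def2-TZVP, a shift of -6.1 kcal/mol. Among the 149 steps counted for this class, the median shift is -6.1 kcal/mol, with eight of ten between -6.6 kcal/mol and -5.8 kcal/mol; this step is among those counted and lies inside that span. Given a further step of the class, its reaction energy at B3LYP-D3(BJ)/def2-SVP less 6.1 kcal/mol stands for the one at B3LYP-D3(BJ)/def2-TZVP; the margin is 0.5 kcal/mol, that span's farthest reach from its median; it is the shift's spread that the margin measures: how near either level comes to the true value is another matter. On this step -0.7 kcal/mol less 6.1 kcal/mol gives -6.8 kcal/mol, which is the value computed at B3LYP-D3(BJ)/def2-TZVP to the tenth. With the geometries unchanged, a better level, ωB97M-V/def2-TZVP, gives this step a reaction energy of +3.3 kcal/mol. Whether the step is uphill or downhill therefore depends on the level.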